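`C[C:9]#[CH:7].C1CCC([S:1][OH:2])C1>>C/[CH:9]=[CH:7]/[S@:1](C1CCCC1)=[O:2]`

`C[C:9]#[CH:7].c1cncc([S:1][OH:2])c1>>C/[CH:9]=[CH:7]/[S@@:1](c1cccnc1)=[O:2]`

The two reactions shown share their class: either one, taken from left to right as drawn, is a syn addition of a sulfenic acid to an alkyne over five centres, giving the vinyl sulfoxide.

In both the cyclopentyl member and the 3-pyridyl member, the left-hand side holds the same alkyne, propyne, whose terminal carbon C7 is triply bonded to C9, the carbon that carries the methyl group. Its partner in each case is a sulfenic acid, in which S1 is bound to O2 and O2 to H2. The right-hand side of each member is a single molecule, the vinyl sulfoxide. Two bonds are new there, the same two in both members: C9-H2 forms, placing the acid's hydrogen on the methyl-bearing carbon, and C7-S1 forms, joining the sulfur to the terminal carbon. O2-H2 breaks. C9-C7, triple on the left-hand side, is a double bond on the right-hand side, and the sulfur-oxygen bond, single on the left, is drawn double on the right. The one change from member to member is the group on sulfur. The cyclopentyl group is a saturated ring of five carbons; the 3-pyridyl group is a six-membered ring of five carbons and one nitrogen. On both sides of each reaction, that group is attached through a ring carbon directly to S1, an atom whose bonds change. In the 3-pyridyl group the nitrogen stands further off, with one ring carbon between it and the carbon bound to S1.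

Right-hand side less left-hand side, taken between the separate, relaxed molecules of the two sides: that is either member's reaction energy; the same structures, those optimised in the gas phase, are used in both media; the level B3LYP-D3(BJ)/def2-SVP and electronic energy are common to the four reaction energies; a difference of 1.0 kcal/mol or less is too close to call; above that, the lower reaction energy is the more negative or less positive one.

The cyclopentyl member has a reaction energy of -27.7 kcal/mol in the gas phase, the 3-pyridyl member one of -23.0 kcal/mol: a difference of 4.7 kcal/mol, and the cyclopentyl member lies lower.

For the reaction energy in a conductor-like polarizable continuum model of toluene the calculation returns -26.9 kcal/mol for the cyclopentyl member and -21.9 kcal/mol for the 3-pyridyl member; the difference comes to 5.0 kcal/mol, and the lower value belongs to the cyclopentyl member.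

The difference, the 3-pyridyl member's reaction energy less the cyclopentyl member's, is itself a reaction energy: that of a formal exchange, the 3-pyridyl member's reaction run forwards and the cyclopentyl member's run backwards.

The step from the gas phase to the conductor-like model of toluene changes the reaction energy of the cyclopentyl member by +0.8 kcal/mol and that of the 3-pyridyl member by +1.1 kcal/mol; that takes the difference from +4.7 kcal/mol to +5.0 kcal/mol: a change of 0.3 kcal/mol.

For 279 counted pairs from 200 reactions of the class, one reaction energy shifts by 0.6 kcal/mol and a pair's difference by 0.3 kcal/mol (median sizes); in eight pairs out of ten the difference changes by 0.5 kcal/mol at most; for the 191 pairs that can be ranked in the gas phase, the ranking in the conductor-like model of toluene is the same in 181, reversed in none and too close to call in 10; the pairs counted for the class include this pair.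

Looking ahead to the next pair of this class, the difference in the gas phase is kept as the estimate in the conductor-like model of toluene, with 0.5 kcal/mol either way covering eight cases out of ten; the lower member stays the lower in 181 of 191 pairs that can be ranked; single reaction energies are shifted at least twice as much, 0.6 kcal/mol against 0.3 kcal/mol in the median; what is measured is the change of medium, not the error of the continuum model.

The rule, applied to this pair, misses by 0.3 kcal/mol, within the 0.5 kcal/mol allowed; the cyclopentyl member stays the lower member, in the gas phase and in the conductor-like model of toluene.

How often such an estimate holds was counted on some computed cases of the class; for further cases it may hold less often.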